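One step, two neutral molecules: `[H]/N=[CH:4]\[OH:5].C[CH2:6]C>>[H]/N=[CH:4]\[CH:6](C)C.[OH2:5]`.

The forecaster thought of a four-center exchange with nothing polar or catalytic to assist it. I need the players before I go on. Partner A is `C[CH2:6]C`, which bears H6 and C6, and partner B is `[H]/N=[CH:4]\[OH:5]`, which bears C4 and O5. Now I read the drawing. C6 is the central carbon of the chain and carries H6 and two methyl groups. C4 carries a hydrogen, a double bond to nitrogen, and O5 as a hydroxyl. The nitrogen carries one hydrogen. C6-C4 forms. H6-O5 forms. C6-H6 breaks. C4-O5 breaks. So two bonds form and two break, and O5 leaves with H6 as water. Four atoms make the ring at the transition state: C6, H6, O5 and C4.

What did the structures alone promise? The forecaster reasoned that such an exchange should be costly. It reasoned that the square arrangement would put the migrating hydrogen at poor angles. The forecaster argued that the alkane carbon-hydrogen bond should be strong and nonpolar, and it expected little electrostatic help in the ring. It expected some help from the double bond on C4 as the hydroxyl departed. It also expected some relief from the two methyl groups on C6. The forecaster concluded that the cost of the four-membered arrangement should decide the barrier.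

Then the geometry. The forecaster pictured the forming C6-C4 bond as quite long, since carbon-carbon formation should trail the transfer of the hydrogen. It expected C6-H6 to be clearly stretched. The forecaster reasoned that forming and breaking would both be partly advanced, and it judged that the transition state should be central.

I turn to the calculation and fix my ground. What follows is electronic energy at M06-2X/def2-TZVP on geometries from B3LYP-D3(BJ)/def2-SVP in the gas phase wherever nothing else is named, with each barrier counted from the separated molecules. I begin with the balance of the two sides, a reaction energy in electronic energy between the separate, relaxed molecules of the two sides at M06-2X/def2-TZVP//B3LYP-D3(BJ)/def2-SVP in the gas phase that comes to 2.1 kcal/mol. How high is the climb? The calculation gives an 86.5 kcal/mol barrier in electronic energy above the separated molecules at M06-2X/def2-TZVP//B3LYP-D3(BJ)/def2-SVP in the gas phase. The blind forecast of 62.0 kcal/mol for the barrier in electronic energy above the separated molecules at M06-2X/def2-TZVP//B3LYP-D3(BJ)/def2-SVP in the gas phase was 24.5 kcal/mol too low.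

Next, the saddle point itself. It carries a single imaginary frequency of 1719i cm-1. Which bonds move in that mode? Of the stretching of the four forming and breaking bonds in the imaginary mode, C6-H6 makes up 52%, and of the stretching of the four forming and breaking bonds in the imaginary mode, H6-O5 makes up 46%. Of the stretching of the four forming and breaking bonds in the imaginary mode, C6-C4 makes up 0%, and of the stretching of the four forming and breaking bonds in the imaginary mode, C4-O5 makes up 1%. Along the path the bonds change in one stage.

Now the distances, one bond at a time. I take the new carbon-carbon contact. The optimised structure has C6-C4 at 2.10 Å at the transition state. The forecast of 2.15 Å for C6-C4 was 0.05 Å too long, which counts as a hit. On partner A I read C6-H6 at 1.10 Å at the reactant end of the path, then C6-H6 at 1.41 Å at the transition state. The forecast of 1.38 Å for C6-H6 was 0.03 Å too short, which counts as a hit. I move to the oxygen. Partner B shows C4-O5 at 1.35 Å at the reactant end of the path, then C4-O5 at 1.78 Å at the transition state. The new link to oxygen sits at H6-O5 at 1.23 Å and ends with H6-O5 at 0.97 Å at the product end of the path. Along the path C4-O5 and H6-O5 change together.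

Distances alone leave me short, so I want electrons too. Bond orders are Wiberg bond orders in the IAO basis and charges are IAO charges, at B3LYP-D3(BJ)/def2-SVP. The migrating atom goes from H6 with a charge of 0.12 e at the reactant end of the path to H6 with a charge of 0.30 e at the transition state. The oxygen goes from O5 with a charge of -0.46 e at the reactant end of the path to O5 with a charge of -0.60 e at the transition state. Between the molecules, partner A has given up 0.16 e of charge at the transition state, and partner B has taken up 0.16 e of charge at the transition state.

Now the bond orders. The bond order of C6-C4 at the transition state, 0.37, and that of H6-O5, 0.39, are about the same. The bond order of C6-H6 at the transition state, 0.33, is smaller than that of C4-O5, 0.48. How far has each bond come? C6-C4 stands at 37% of its change in bond order at the transition state, and H6-O5 stands at 44% of its change in bond order. C6-H6 stands at 65% of its change in bond order, and C4-O5 stands at 56% of its change in bond order. At the transition state, C6-H6 is further along than C6-C4, and C4-O5 is further along than C6-C4 at the transition state. On average the four forming and breaking bonds stand at 50% of their change in bond order at the transition state. The four bonds together come with a synchronicity of 0.87 at the transition state. As for the look of this saddle point, the blind forecast that the transition state would be central holds: this is a central transition state.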